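If the only change is the group on the nitrogen of this nitrone, how far does the barrier of its addition to cyclopropene move, and which other quantity moves with it?

Let us start with the drawings and see what sits on and next to the reacting atoms. Take the ethyl member, `CC[N+:2](=[CH2:9])[O-:3].C1[CH:1]=[CH:4]1>>CC[N:2]1[CH2:9][C@H:1]2C[C@H:4]2[O:3]1`. In the nitrone `[CH2:9]=[N+:2]([O-:3])CC`, N2 carries the formal positive charge and is bonded to three things: the methylene carbon C9, the oxygen O3 with the formal negative charge, and the ethyl group. The partner, `[CH:4]1=[CH:1]C1`, offers its double bond between C1 and C4, and each of those two carbons is also bonded to the methylene carbon of the three-membered ring.

Two bonds form: C9-C1 and O3-C4. C9-N2 drops to a single bond, and C1-C4 drops to a single bond. The reacting atoms make a ring of five atoms at the transition state. That ring stays in the product `CCN1C[C@H]2C[C@H]2O1`, fused to what remains of the cyclopropene.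

What differs from member to member is the group on N2, and nothing else. That group is bonded to neither C9 nor O3; it stands one atom away from each of them. Three members put a methylene carbon on N2. In `[CH2:9]=[N+:2]([O-:3])CC` that carbon bears a methyl end, in the allyl member `C=CC[N+:2](=[CH2:9])[O-:3]` it bears a carbon-carbon double bond, and in the (methoxycarbonyl)methyl member `[CH2:9]=[N+:2]([O-:3])CC(=O)OC` it bears the ester group. The other two put a ring carbon on N2: a carbon of a three-membered ring in the cyclopropyl member `C=[N+]([O-])C1CC1`, and a carbon of a six-membered ring in the phenyl member `C=[N+]([O-])c1ccccc1`.

What might one guess from these structures alone? A forecaster who saw no numbers reasoned that a group lowering the empty orbital of the nitrone would speed the addition. The forecaster reasoned that the ester would pull density from the dipole and give the lowest barrier. The allyl group was thought to withdraw weakly and should come next. Ethyl should sit in the middle as the plain reference. The cyclopropyl group was expected to donate somewhat into N2 and to stand a little above ethyl. The forecaster argued that conjugation of the phenyl group would stabilise the reactant and give the highest barrier.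

Now we need energies. What follows is electronic energy at ωB97M-V/def2-TZVP on geometries from B3LYP-D3(BJ)/def2-SVP in the gas phase wherever nothing else is named, with each barrier counted from the separated molecules. The members are compared by their endo transition states, and the exo ones are left out. On the sequence of the five barriers, the blind forecast that the barriers would rise in the order the (methoxycarbonyl)methyl member, the allyl member, the ethyl member, the cyclopropyl member and the phenyl member does not hold: in rising order of the barrier in electronic energy above the separated molecules at ωB97M-V/def2-TZVP//B3LYP-D3(BJ)/def2-SVP in the gas phase: the phenyl member, 3.2 kcal/mol; the (methoxycarbonyl)methyl member, 5.1 kcal/mol; the allyl member, 6.3 kcal/mol, and the ethyl member, 6.5 kcal/mol, and the cyclopropyl member, 6.7 kcal/mol, about the same. Across the series the calculation has a range of 3.5 kcal/mol between the lowest and the highest value of the barrier in electronic energy above the separated molecules at ωB97M-V/def2-TZVP//B3LYP-D3(BJ)/def2-SVP in the gas phase in the series.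

Next, how far have the two new bonds come at the top of the climb? By bond order is meant the Wiberg bond order in the IAO basis, at B3LYP-D3(BJ)/def2-SVP. The transition state is early in all five members. Begin with one member in detail: C9-C1 has covered 30% of the way to its product bond order at the transition state of the ethyl member, and O3-C4 has covered 26% of the way to its product bond order. Put side by side, at the transition state of the ethyl member, C9-C1 and O3-C4 are about equally far along. Turning to the phenyl member, the two forming bonds have made 22% of their change in bond order on average at the transition state of the phenyl member. For the ester-bearing group, the two forming bonds have made 27% of their change in bond order on average at the transition state of the (methoxycarbonyl)methyl member. The two remaining groups come next: the two forming bonds have made 28% of their change in bond order on average at the transition state of the allyl member, and the two forming bonds have made 28% of their change in bond order on average at the transition state of the cyclopropyl member.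

How evenly do the two bonds share the change? The calculation assigns a synchronicity of 0.94 at the transition state of the (methoxycarbonyl)methyl member and a synchronicity of 0.93 at the transition state of the ethyl member. Beside these stand a synchronicity of 0.93 at the transition state of the allyl member and a synchronicity of 0.92 at the transition state of the phenyl member. The remaining member has a synchronicity of 0.90 at the transition state of the cyclopropyl member.

One quantity is still open: the energy of the whole reaction, from the separate molecules to the product. In the calculation, in rising order of the reaction energy in electronic energy between the separate, relaxed molecules of the two sides at ωB97M-V/def2-TZVP//B3LYP-D3(BJ)/def2-SVP in the gas phase: the phenyl member, -63.1 kcal/mol; the (methoxycarbonyl)methyl member, -61.6 kcal/mol; the allyl member, -59.8 kcal/mol, and the cyclopropyl member, -59.2 kcal/mol, and the ethyl member, -58.9 kcal/mol, about the same.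

Does the reaction energy go along with the barrier here?

Among the five members, in every pair that differs in both, the lower barrier in electronic energy above the separated molecules at ωB97M-V/def2-TZVP//B3LYP-D3(BJ)/def2-SVP in the gas phase goes with the lower reaction energy between the separate, relaxed molecules of the two sides.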